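Start at the reactant end of the path, and start with the drawing alone, taking nothing on trust: `C[C:8]1(C)[O:1][CH:7]=[C:4]1C1CC1>>C[C:8](C)=[C:4](C1CC1)[CH:7]=[O:1]`. The left side is `C[C:8]1(C)[O:1][CH:7]=[C:4]1C1CC1`, a molecule that holds a four-membered ring with a three-membered ring attached to it. The ring with the oxygen runs O1, C7, C4, C8 and back to O1. C8 carries two methyl groups, C4 carries the cyclopropyl group, and C7 carries a single hydrogen. C7 and C4 share the double bond of that ring. The right side is `C[C:8](C)=[C:4]([CH:7]=[O:1])C1CC1`, with the cyclopropyl group still on C4 and the two methyl groups still on C8. C7 is now the carbon of an aldehyde group.

The step drawn here, read from left to right, is a four-electron ring opening of a 2H-oxete.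

Go through the arrow bond by bond. O1-C8 breaks, and it is the one bond drawn as lost. O1-C7 rises to a double bond. C4-C8 rises to a double bond. C7-C4 drops to a single bond. The drawing stops there: it says which bonds change, and it holds neither a length nor an energy. Three matters stay open: what O1-C8 does along the way, where the transition state lies, and how high the barrier stands.

Two conventions come ahead of any number. The level is B3LYP-D3(BJ)/def2-SVP in the gas phase and the energies are given in electronic energy, unless something else is named; a barrier is counted from the minimum at the reactant end of the path. By bond order is meant the Wiberg bond order in the IAO basis.

The bond to watch is O1-C8, between the oxygen and the carbon with the two methyl groups. How long is O1-C8 at the opening of the stretch where the bonds change, and where does the energy stand there? 1% into the stretch of the path in which the bonds change, the electronic energy at B3LYP-D3(BJ)/def2-SVP in the gas phase stands at 10.5 kcal/mol above the minimum at the reactant end of the path; O1-C8 is 1.61 Å long (bond order 0.83). Does O1-C8 truly give way higher up the climb? 49% into that stretch the energy stands at 25.4 kcal/mol; O1-C8 is 2.03 Å long (bond order 0.49). The point at 49% of that stretch is not the path's end: its energy stands 47.5 kcal/mol above the minimum at the product end of the path. The calculation gives a reaction energy of -22.1 kcal/mol in electronic energy between the minima at the two ends of the path at B3LYP-D3(BJ)/def2-SVP in the gas phase.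

Where along that stretch does the transition state lie? The transition state is reached at 54% of the stretch of the path in which the bonds change. How far has the bond change come there? Judged by how far the bond change has come at the transition state, 56% (under 40% early, over 60% late), the transition state is central; the per cent of the stretch says where it lies on the way, which is another measure. And O1-C8, where does it reach the midpoint of its own change? O1-C8 is half changed at 51% of the stretch of the path in which the bonds change. The path runs in one stage.

How high, then, is the barrier that the molecule has to cross? The path's own profile has a barrier in electronic energy above the minimum at the reactant end of the path at B3LYP-D3(BJ)/def2-SVP in the gas phase that comes to 25.6 kcal/mol. Beside it stands a barrier in electronic energy above the minimum at the reactant end of the path at ωB97M-V/def2-TZVP//B3LYP-D3(BJ)/def2-SVP in the gas phase that comes to 29.2 kcal/mol.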